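`CC[C:7]#[N+:9][O-:6].CN(C)C(=O)[C:2]#[N:8]`

Ring to watch: five atoms, C7, N9 and O6 from one molecule, C2 and N8 from the other, as drawn in `CC[C:7]#[N+:9][O-:6].CN(C)C(=O)[C:2]#[N:8]>>CC[c:7]1[n:9][o:6][c:2](C(=O)N(C)C)[n:8]1`. The step drawn here, read from left to right, is a 1,3-dipolar cycloaddition of a nitrile oxide to a cyano group. Partner A is `CC[C:7]#[N+:9][O-:6]`, which bears O6, C7 and N9, and partner B is `CN(C)C(=O)[C:2]#[N:8]`, which bears C2 and N8.

On partner A, C7 carries the ethyl group, N9 bears the formal positive charge and O6 the formal negative one. On partner B, C2 carries the dimethylamide group. Two bonds form, C7-N8 and O6-C2, and between them they close the ring. C7-N9 and N8-C2 are drawn as triple bonds on the left and as ring bonds on the right.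

Open questions, then. Does the ring close in one go or through an intermediate? How long are the new bonds at the saddle point? Does one of them run ahead of the other? Where between the two ends of the path does the saddle point lie?

As for the ring closure, the path runs in one stage. The optimised saddle point has lengths of 1.99 Å for C7-N8 and 2.24 Å for O6-C2 at the transition state. For scale, the finished ring has a C7-N8 distance of 1.38 Å at the product end of the path and an O6-C2 distance of 1.34 Å.

Now the bond orders, and a note on terms: the charges are IAO charges and the bond orders are of Wiberg's kind, in the IAO basis, at B3LYP-D3(BJ)/def2-SVP. The saddle point has C7-N8 with a bond order of 0.35 at the transition state and O6-C2 with a bond order of 0.22. The ring there also holds N9-O6 with a bond order of 1.34, C7-N9 with a bond order of 2.11 and N8-C2 with a bond order of 2.57. C7-N8 has covered 29% of the way to its product bond order, and O6-C2 has covered 19% of the way to its product bond order. Along the path O6-C2 lags behind C7-N8. The step has a synchronicity of 0.79 at the transition state. On average the two forming bonds stand at 24% of their change in bond order at the transition state, and this is an early transition state.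

How high is the climb? Unless the sentence names something else, read every energy as free energy (harmonic, 1 M) at ωB97X-D/def2-TZVP on geometries from B3LYP-D3(BJ)/def2-SVP in the gas phase and every barrier as measured from the separated molecules. The calculation gives a 24.8 kcal/mol barrier at ωB97X-D/def2-TZVP//B3LYP-D3(BJ)/def2-SVP in the gas phase, in free energy (harmonic, 1 M), above the separated molecules.

What does it cost to bend each partner into shape? In the computed structures, the electronic distortion energy of partner B at B3LYP-D3(BJ)/def2-SVP in the gas phase, 2.4 kcal/mol, is smaller than that of partner A, 22.3 kcal/mol. The 22.3 kcal/mol of electronic energy to distort partner A, the 2.4 kcal/mol of electronic energy to distort partner B and the electronic interaction energy of -17.2 kcal/mol between them add up to the barrier of 7.5 kcal/mol in electronic energy above the separated molecules at B3LYP-D3(BJ)/def2-SVP in the gas phase.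

Which orbital pair lies nearer across the two partners? Here the gap from the HOMO of partner B to the LUMO of partner A at B3LYP-D3(BJ)/def2-SVP, 8.0 eV, is larger than the gap from the HOMO of partner A to the LUMO of partner B at B3LYP-D3(BJ)/def2-SVP, 5.3 eV.

Where does the step end? The five-membered ring comes out with a -39.7 kcal/mol reaction energy at ωB97X-D/def2-TZVP//B3LYP-D3(BJ)/def2-SVP in the gas phase, in free energy (harmonic, 1 M), between the separate, relaxed molecules of the two sides.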